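I start with what is drawn. The methoxy member is `CO[C:7]1=[CH:2][CH:6]=[CH:9]C1.FC(F)[CH:3]=[O:1]>>CO[C@:7]12C[C@H:9]([CH:6]=[CH:2]1)[O:1][C@H:3]2C(F)F`. In the diene `CO[C:7]1=[CH:2][CH:6]=[CH:9]C1` the methoxy group sits directly on C7, one of the two diene ends. The other end, C9, carries a hydrogen and no group. A ring methylene links C7 and C9, so the five-membered ring closes through it. The partner is `[O:1]=[CH:3]C(F)F`, and all four members share it. Its carbonyl carbon C3 bears the difluoromethyl group and a hydrogen. Its oxygen is O1.

Now the bonds. C7-C3 forms. C9-O1 forms. The reacting atoms make a ring of six at the transition state: C7, C2, C6, C9, O1 and C3. C3-O1 drops to a single bond. C7-C2 drops to a single bond. C6-C9 drops to a single bond as well, and C2-C6 rises to a double bond. The product is `CO[C@@:7]12[CH:2]=[CH:6][C@@H:9](C1)[O:1][C@H:3]2C(F)F`. C7 now carries the methoxy group, C2, C3 and the ring methylene.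

What varies? One thing: the group on C7. The chloro member starts from `Cl[C:7]1=[CH:2][CH:6]=[CH:9]C1`. The ethyl member starts from `CC[C:7]1=[CH:2][CH:6]=[CH:9]C1`. The methyl member starts from `C[C:7]1=[CH:2][CH:6]=[CH:9]C1`. So the varied group stands on a reacting atom, on the end that meets C3. I sort the four by the atom that ties the group to C7. Methoxy is tied through oxygen and chloro through chlorine. Ethyl and methyl are tied through carbon, and ethyl continues with a second carbon.

Now the blind forecast. The forecaster reasoned that the barrier would depend on how much electron density the diene could push into the carbonyl carbon. It reasoned that the methoxy group would be the strongest donor of the four and would give the lowest barrier. The forecaster expected methyl and ethyl to be weak donors and close to each other. It thought that the extra carbon of ethyl would get in the way of the approaching aldehyde and put ethyl slightly above methyl. The forecaster argued that chloro would draw electron density out of the diene and give the highest barrier. The barriers should then rise from methoxy through methyl and ethyl to chloro.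

Before I touch an energy, I fix the convention: unless something else is named, an energy here is an electronic energy at ωB97M-V/def2-TZVP on geometries from B3LYP-D3(BJ)/def2-SVP in the gas phase and a barrier is counted from the separated molecules. Each member's transition state is the exo one; the endo paths are not compared here.

On the computed barriers, the blind forecast that the barriers would rise in the order the methoxy member, the methyl member, the ethyl member and the chloro member does not hold: in rising order of the barrier in electronic energy above the separated molecules at ωB97M-V/def2-TZVP//B3LYP-D3(BJ)/def2-SVP in the gas phase: the ethyl member, 16.1 kcal/mol, and the methyl member, 16.2 kcal/mol, about the same; the methoxy member, 18.2 kcal/mol, and the chloro member, 18.6 kcal/mol, about the same. The calculation leaves a range of 2.5 kcal/mol between the lowest and the highest value of the barrier in electronic energy above the separated molecules at ωB97M-V/def2-TZVP//B3LYP-D3(BJ)/def2-SVP in the gas phase in the series.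

I go to the transition state next and ask about geometry. Two new bonds are on the way there, and I take them one at a time. The optimised structures show a C7-C3 distance of 2.02 Å at the transition state of the methoxy member and a C7-C3 distance of 2.03 Å at the transition state of the chloro member. The other two members give a C7-C3 distance of 2.02 Å at the transition state of the ethyl member and a C7-C3 distance of 2.03 Å at the transition state of the methyl member. And C9-O1? In rising order of the length of C9-O1 at the transition state: the methoxy member, 2.00 Å; the chloro member, 2.07 Å, and the ethyl member, 2.08 Å, and the methyl member, 2.08 Å, about the same.

How evenly do the two new bonds change? I need a definition for that: by bond order is meant the Wiberg bond order in the IAO basis, at B3LYP-D3(BJ)/def2-SVP. In rising order of the synchronicity at the transition state: the ethyl member, 0.83, and the methyl member, 0.83, and the chloro member, 0.84, about the same; the methoxy member, 0.90.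

Where on the path does the saddle point sit? The transition state is central in all four members.

How far have the forming bonds come, member by member? On average the two forming bonds stand at 47% of their change in bond order at the transition state of the methoxy member, and on average the two forming bonds stand at 43% of their change in bond order at the transition state of the chloro member. In the two members tied through carbon, on average the two forming bonds stand at 44% of their change in bond order at the transition state of the ethyl member, and on average the two forming bonds stand at 44% of their change in bond order at the transition state of the methyl member.

One quantity remains, and it looks at the whole reaction, from the separate molecules to the product. The calculation places the members in rising order of the reaction energy in electronic energy between the separate, relaxed molecules of the two sides at ωB97M-V/def2-TZVP//B3LYP-D3(BJ)/def2-SVP in the gas phase: the ethyl member, -18.1 kcal/mol, and the methyl member, -18.1 kcal/mol, about the same; the chloro member, -16.7 kcal/mol; the methoxy member, -13.8 kcal/mol.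

Does the reaction energy go along with the barrier here?

Among the four members, in every pair that differs in both, the lower barrier in electronic energy above the separated molecules at ωB97M-V/def2-TZVP//B3LYP-D3(BJ)/def2-SVP in the gas phase goes with the lower reaction energy between the separate, relaxed molecules of the two sides.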